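The structures, as drawn, are these: `Fc1ccccc1[C:1]#[N+:9][S-:5].FC(F)[C:7]#[CH:8]>>Fc1ccccc1-[c:1]1[n:9][s:5][cH:8][c:7]1C(F)F`.

On the left, C1 carries a phenyl ring with a fluorine on the ring carbon next to the point of attachment. C1 is joined by a triple bond to N9, which bears a formal positive charge, and N9 is joined to S5, which bears a formal negative charge. The chain C1, N9, S5 has a carbon at one end and a sulfur at the other. The second molecule is an alkyne with two different ends: C7 carries the difluoromethyl group, and C8 carries a hydrogen.

On the right stands a five-membered ring of three carbons, one nitrogen and one sulfur. Walking round it, the atoms come in the order C1, N9, S5, C8, C7, and C7 is bonded back to C1. Two bonds form, C1-C7 and S5-C8. The labels fix the pairing: the carbon end of the chain is joined to C7, and the sulfur end is joined to C8. The fluorophenyl group stays on C1 and the difluoromethyl group stays on C7, so these two groups stand on neighbouring ring atoms. C8 keeps its hydrogen. C1-N9 and C7-C8, each drawn as a triple bond on the left, both lie in the ring on the right. The two fluorines and the fluorophenyl ring stand on no bond that changes.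

As drawn, from left to right, this step is a 1,3-dipolar cycloaddition of a nitrile sulfide to an alkyne.

Where do the atoms of the two new bonds stand on the climb? The pairs to watch are C1 with C7 and S5 with C8. By bond order is meant the Wiberg bond order in the IAO basis. Energies are given in electronic energy at B3LYP-D3(BJ)/def2-SVP in the gas phase, unless something else is named, and a barrier is counted from the complex of the two partners. In the calculation, at 3% of the stretch of the path in which the bonds change the electronic energy at B3LYP-D3(BJ)/def2-SVP in the gas phase is 9.1 kcal/mol above the complex of the two partners, with C1-C7 at 2.73 Å (bond order 0.05), S5-C8 at 2.84 Å (0.10).

How high is the transition state, and where on the path does it lie? The transition state carries a barrier of 12.8 kcal/mol in electronic energy above the complex of the two partners at B3LYP-D3(BJ)/def2-SVP in the gas phase. Beside it stands a barrier of 14.7 kcal/mol in electronic energy above the complex of the two partners at ωB97M-V/def2-TZVP//B3LYP-D3(BJ)/def2-SVP in the gas phase. The transition state lies at 26% of the stretch of the path in which the bonds change, and judged by how far the bond changes have come, the transition state is early.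

In how many stages does the path run? The path has a single stage.

Do the two new bonds change together, or one after the other? Each of them joins an end of the chain to an end of the alkyne, and the structures as drawn leave this question open. S5-C8 and C1-C7 are about equally far along at the transition state. S5-C8 reaches half of its change at 49% of the stretch of the path in which the bonds change, and C1-C7 reaches half of its change at 51% of that stretch.

The next thing to look at is the same pair of distances on the product side of the transition state, and the energy there. At 49% of the stretch of the path in which the bonds change the electronic energy at B3LYP-D3(BJ)/def2-SVP in the gas phase is 3.3 kcal/mol above the complex of the two partners, with C1-C7 at 2.07 Å (bond order 0.57), S5-C8 at 2.40 Å (0.60). At 49% of that stretch the path is not yet at its end: the energy there lies 79.4 kcal/mol above the minimum at the product end of the path. The step as a whole has a -76.1 kcal/mol reaction energy in electronic energy between the minima at the two ends of the path at B3LYP-D3(BJ)/def2-SVP in the gas phase. B3LYP-D3(BJ)/def2-SVP puts this step's reaction energy too high: on the same geometries ωB97M-V/def2-TZVP gives -85.1 kcal/mol.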